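`C[C:6]1=[CH:1][C:7](=O)[C@:4]1(C)c1ccncc1`

Which bonds change in the step drawn below, and what barrier does the calculation give for it? C4 carries a methyl group and a pyridine ring, attached through the ring carbon para to the nitrogen, and it is also bonded to C6 and C7. C6 carries the second methyl group and is joined by a double bond to C1, which bears one hydrogen. C7 is a carbonyl carbon, bonded to C1 and C4. The reaction as drawn is `C[C:6]1=[CH:1][C:7](=O)[C@:4]1(C)c1ccncc1>>C/[C:6]([CH:1]=[C:7]=O)=[C:4](/C)c1ccncc1`. The step drawn here, read from left to right, is an electrocyclic ring opening of a cyclobutenone to a vinylketene.

The ring of the reactant has four carbon atoms, in the sequence C6, C1, C7, C4, and C4 is its one stereocentre as drawn. C7-C4 breaks; it is the single bond joining the carbonyl carbon to the carbon that bears the pyridine ring. The other three bonds stay as connections and change their order. C7-C1 rises to a double bond, C6-C4 rises to a double bond, and C1-C6 drops to a single bond. No bond of the pyridine ring or of either methyl group changes. In the product, C7 is the central carbon of a ketene, doubly bonded to C1 and to oxygen. C4 is now an alkene carbon bearing its methyl group and the pyridine ring. As drawn, the two methyl groups stand on opposite sides of the new C6-C4 double bond, with the ketene arm on the same side as the methyl group of C4.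

The geometries come from B3LYP-D3(BJ)/def2-SVP; the barriers, electronic energies in the gas phase, count from the minimum at the reactant end of the path. +1.6 kcal/mol: by so much this step's barrier moves from M06-2X/def2-TZVP, 27.8 kcal/mol, to ωB97M-V/def2-TZVP, 29.4 kcal/mol. Its class, 95 steps computed alike, has a median of +1.0 kcal/mol for that change, with eight of ten from +0.6 kcal/mol to +1.5 kcal/mol: this step lies over the upper end of that span. What to allow for on a next step of this class computed alike: 0.5 kcal/mol around the barrier at M06-2X/def2-TZVP with the class's median added, as in eight of ten or more of these steps. On this step itself 27.8 kcal/mol with the median added gives 28.8 kcal/mol, 0.6 kcal/mol from the 29.4 kcal/mol at ωB97M-V/def2-TZVP: outside that allowance; taken as it is, the barrier at M06-2X/def2-TZVP misses that at ωB97M-V/def2-TZVP by 1.6 kcal/mol; this step is one of the 95 steps counted.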